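`C[C:9](C)([C:3]#[CH:8])[O:2][S@:6](=O)c1ccc(C(F)(F)F)cc1`

I begin with the ring. Five atoms carry the change: C8, C3, C9, O2 and S6. I walk around it: C8 to C3, C3 to C9, C9 to O2, O2 to S6, and the new link from S6 to C8. That closes the circuit. Here is the reaction as drawn: `C[C:9](C)([C:3]#[CH:8])[O:2][S@:6](=O)c1ccc(C(F)(F)F)cc1>>C[C:9](C)=[C:3]=[CH:8][S:6](=O)(c1ccc(C(F)(F)F)cc1)=[O:2]`. As drawn, from left to right, this step is a [2,3] rearrangement of a propargyl sulfinate to an allenyl sulfone.

I read the left side now. C9 holds two methyl groups, O2 and C3. C3 is triple-bonded to C8, and C8 carries one hydrogen. O2 is bonded to S6. S6 also holds a second oxygen and a benzene ring, and that benzene ring bears a trifluoromethyl group.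

Then the right side. C8-S6 is a new bond. C9-O2 breaks. C3-C9 rises to a double bond. O2-S6 rises to a double bond. C8-C3 is drawn double there. C3 stands between C9 and C8 on both sides. C8 keeps its hydrogen. S6 keeps its benzene ring and holds two doubly bonded oxygens. So one bond forms and one breaks.

The structures are read. Now I turn to the path and commit to one frame of reference for it. Here the level is B3LYP-D3(BJ)/def2-SVP in the gas phase, energies are told in electronic energy and a barrier is measured from the minimum at the reactant end of the path, save where something else is named. Bond orders are Wiberg bond orders in the IAO basis.

I look at the new bond C8-S6 and the breaking bond C9-O2. In the calculation, 3% of the way along the stretch of the path in which the bonds change, the electronic energy at B3LYP-D3(BJ)/def2-SVP in the gas phase lies 17.6 kcal/mol above the minimum at the reactant end of the path; C8-S6 measures 2.65 Å (bond order 0.05), C9-O2 measures 1.51 Å (0.84).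

Where does the transition state lie? 39% of the stretch of the path in which the bonds change lies before the transition state.

How high is the barrier? The calculation gives a 29.8 kcal/mol barrier above the minimum at the reactant end of the path, in electronic energy at B3LYP-D3(BJ)/def2-SVP in the gas phase. Right beside it stands a 30.3 kcal/mol barrier above the minimum at the reactant end of the path, in electronic energy at ωB97M-V/def2-TZVP//B3LYP-D3(BJ)/def2-SVP in the gas phase.

Now I read C8-S6 and C9-O2 at that same point. 39% of the way along the stretch of the path in which the bonds change, the electronic energy at B3LYP-D3(BJ)/def2-SVP in the gas phase lies 29.8 kcal/mol above the minimum at the reactant end of the path; C8-S6 measures 2.39 Å (bond order 0.26), C9-O2 measures 1.95 Å (0.41). At 39% of that stretch the path is not yet at its end: the energy there lies 31.5 kcal/mol above the minimum at the product end of the path. The step carries a reaction energy of -1.7 kcal/mol between the minima at the two ends of the path, in electronic energy at B3LYP-D3(BJ)/def2-SVP in the gas phase.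

Do C8-S6 and C9-O2 change together or one after the other? Along the path C8-S6 lags behind C9-O2. C9-O2 reaches half of its change at 36% of the stretch of the path in which the bonds change, while C8-S6 reaches half of its change at 52% of that stretch.

How do these two bonds stand at the transition state? At the transition state, C9-O2 is further along than C8-S6.

How far have the bond changes come there? Judged by how far the bond changes have come at the transition state, 45% on average (under 40% early, over 60% late), the transition state is central; the per cent of the stretch says where it lies on the way, which is another measure.

I write down one last line for the whole path. The path has a single stage. The def2-SVP basis is too small for the bonds of oxidised sulfur. On the same geometries the more reliable ωB97M-V/def2-TZVP gives this step a reaction energy of -13.3 kcal/mol.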